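Every bond stays in place across this step: the morpholine ring, the quinoline with its methyl group, the pyridine and the trifluoromethoxyphenyl group return unchanged in `Cc1c(-c2ccc(-c3ccc(OC(F)(F)F)cc3)nc2)nc2ccccc2[c:5]1[O:4][C:2]([N:1]1[CH2:3]COC[CH2:6]1)=[O:7]`. The moving part is C2-N1, the bond from the carbonyl carbon C2 to the morpholine nitrogen N1; C2 also carries O7 and O4, and O4 joins C5 of the quinoline. The motion is a rotation about the carbon-nitrogen bond of a carbamate. N1 is also bonded to C3 and C6, the ring methylenes on either side of it. The calculation used OrbMol v2, a neural network potential.

The forecast began with N1 sharing its lone pair with C2, which gives the axis partial double-bond character, and it took the barrier to be essentially the resonance lost when rotation turns that lone pair away. O4 also donates into C2 and competes with N1, which pointed to a barrier smaller than in an amide. The aryl group on O4 was expected to trim it further, on the mistaken premise that aryl carbamates have weaker carbon-nitrogen double-bond character than alkyl ones (an aryl group on oxygen in fact strengthens that character, by weakening the oxygen's competing donation), and the morpholine ring oxygen was taken to pull electrons inductively from N1 and trim it a little more. The methyl-flanked quinoline was pictured nearly perpendicular to the carbamate plane and far from the ring, adding little steric strain. With C3 and C6 treated as equivalent methylenes, the end state was read as the starting conformer or its mirror image, with no net energy change. At the saddle, N1 was expected to pyramidalize and the axis to lengthen.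

All is gas phase and electronic energy, with the first minimum as the zero, unless said otherwise. The rotation crosses a saddle point 14.5 kcal/mol above the start in electronic energy, which corresponds to 14.9 kcal/mol in free energy of activation (Grimme, 298 K). Only one starting conformer was followed. For the barrier the guess was 13.3 kcal/mol, 1.2 kcal/mol too low. 0.0 kcal/mol in electronic energy parts the two ends, which count as level. The free energy of the step comes to 0.2 kcal/mol. For end minus start the guess, 0.0 kcal/mol, equals what was computed. The drawing makes C3 and C6 equivalent: the two ends differ only in how the rest is folded. In the starting form C3 stands on the side of O7, and in the final form C6 does. Two dihedral angles track the turn of the morpholine ring about the axis. The dihedral angle O7-C2-N1-C3 moves from about -5° through 61° at the top of the barrier to about 170°. The dihedral angle O7-C2-N1-C6 moves from about -170° through -61° at the top of the barrier to about 10°. At the top of the barrier C3 and C6 straddle the carbonyl plane and lean toward O7. Only one of the two ways over the top was computed. The bond lengths and the geometry at N1 complete the account. At the top of the barrier C2-N1 comes to 1.42 Å; it is 1.35 Å in the starting form and 1.36 Å in the final form. For the axis at the saddle point the guess was 1.43 Å, 0.01 Å too long. In the starting form the sum of the three bond angles at N1 is 358°, at the top of the barrier about 330°, in the final form 356°. C2-O4 reads 1.35 Å at the top of the barrier, against 1.37 Å in the starting form and 1.37 Å in the final form. The departure from flat about O4-C2 stays at about 0° throughout. The potential was fitted to ωB97M-V/def2-TZVPD.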